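In `C[N+:6](=[CH2:8])[N-:7]C(=O)C(F)(F)F.c1cc([C:9]#[CH:5])co1>>C[N:6]1[CH2:8][CH:5]=[C:9](c2ccoc2)[N:7]1C(=O)C(F)(F)F`, the methylene end C8 carries two hydrogens and stands on N6, which also bears a methyl group and the formal positive charge. N7, the neighbour of N6, holds the formal negative charge and carries the trifluoroacetyl group. In the other molecule, C5 is the alkyne end with its hydrogen, and C9 carries the furan ring.

As drawn, from left to right, this step is a 1,3-dipolar cycloaddition of an azomethine imine to an alkyne.

C8-C5 and N7-C9 are the two new bonds. The product has a five-membered ring made of N6, C8, C5, C9 and N7. C8-N6 drops to a single bond, and C5-C9, drawn triple in the alkyne, is drawn double in the ring.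

The saddle point and the minima on both sides were optimised at B3LYP-D3(BJ)/def2-SVP, and every other level here is a single point on those geometries. How high is the barrier at the geometry's own level, and how much energy does the step release? What follows is electronic energy at B3LYP-D3(BJ)/def2-SVP in the gas phase, with each barrier counted from the separated molecules, wherever nothing else is named. The step has a 2.5 kcal/mol barrier in electronic energy above the separated molecules at B3LYP-D3(BJ)/def2-SVP in the gas phase. Between its two ends stands a reaction energy that comes to -60.0 kcal/mol in electronic energy between the separate, relaxed molecules of the two sides at B3LYP-D3(BJ)/def2-SVP in the gas phase.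

What does B3LYP/6-31G(d) give on these structures? Single-point energies assign the step a 9.9 kcal/mol barrier in electronic energy above the separated molecules at B3LYP/6-31G(d)//B3LYP-D3(BJ)/def2-SVP in the gas phase. Its two ends are separated by a reaction energy that comes to -51.6 kcal/mol in electronic energy between the separate, relaxed molecules of the two sides at B3LYP/6-31G(d)//B3LYP-D3(BJ)/def2-SVP in the gas phase. Going from B3LYP-D3(BJ)/def2-SVP to B3LYP/6-31G(d)//B3LYP-D3(BJ)/def2-SVP, in electronic energy in the gas phase, raises the barrier, counted from the separated molecules, by 7.4 kcal/mol.

What does B3LYP-D3(BJ)/6-31G(d) give, and from which starting point is the barrier counted? Two starting points are available here, the separated molecules and the complex that the two molecules form. The saddle point has a 0.8 kcal/mol barrier in electronic energy above the separated molecules at B3LYP-D3(BJ)/6-31G(d)//B3LYP-D3(BJ)/def2-SVP in the gas phase, and the same saddle point has a 10.0 kcal/mol barrier in electronic energy above the complex of the two partners at B3LYP-D3(BJ)/6-31G(d)//B3LYP-D3(BJ)/def2-SVP in the gas phase. The depth of the complex is no sharp number here: in a double-zeta basis close partners borrow each other's basis functions, and that lowers both the complex and the transition state by a few kcal/mol against the separated molecules.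

What of the two ends and the shift for that last level? The step shows a reaction energy that comes to -60.6 kcal/mol in electronic energy between the separate, relaxed molecules of the two sides at B3LYP-D3(BJ)/6-31G(d)//B3LYP-D3(BJ)/def2-SVP in the gas phase. Going from B3LYP-D3(BJ)/def2-SVP to B3LYP-D3(BJ)/6-31G(d)//B3LYP-D3(BJ)/def2-SVP, in electronic energy in the gas phase, lowers the barrier, counted from the separated molecules, by 1.7 kcal/mol.

The next name is M06-2X, starting with M06-2X/6-31G(d). What stands there? The saddle point receives a 6.3 kcal/mol barrier in electronic energy above the separated molecules at M06-2X/6-31G(d)//B3LYP-D3(BJ)/def2-SVP in the gas phase, and the step as a whole receives a reaction energy that comes to -63.2 kcal/mol in electronic energy between the separate, relaxed molecules of the two sides at M06-2X/6-31G(d)//B3LYP-D3(BJ)/def2-SVP in the gas phase. Going from B3LYP-D3(BJ)/def2-SVP to M06-2X/6-31G(d)//B3LYP-D3(BJ)/def2-SVP, in electronic energy in the gas phase, raises the barrier, counted from the separated molecules, by 3.8 kcal/mol.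

How does the step read with the basis set of M06-2X/6-311+G(d,p)? There the saddle point carries an 8.4 kcal/mol barrier in electronic energy above the separated molecules at M06-2X/6-311+G(d,p)//B3LYP-D3(BJ)/def2-SVP in the gas phase. The two ends show a reaction energy that comes to -56.6 kcal/mol in electronic energy between the separate, relaxed molecules of the two sides at M06-2X/6-311+G(d,p)//B3LYP-D3(BJ)/def2-SVP in the gas phase. Going from B3LYP-D3(BJ)/def2-SVP to M06-2X/6-311+G(d,p)//B3LYP-D3(BJ)/def2-SVP, in electronic energy in the gas phase, raises the barrier, counted from the separated molecules, by 5.9 kcal/mol.

One level remains open: what does ωB97X-D/def2-TZVP give? The saddle point is assigned a 10.5 kcal/mol barrier in electronic energy above the separated molecules at ωB97X-D/def2-TZVP//B3LYP-D3(BJ)/def2-SVP in the gas phase. For the complete step there is a reaction energy that comes to -57.0 kcal/mol in electronic energy between the separate, relaxed molecules of the two sides at ωB97X-D/def2-TZVP//B3LYP-D3(BJ)/def2-SVP in the gas phase. Going from B3LYP-D3(BJ)/def2-SVP to ωB97X-D/def2-TZVP//B3LYP-D3(BJ)/def2-SVP, in electronic energy in the gas phase, raises the barrier, counted from the separated molecules, by 8.0 kcal/mol.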